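On the drawn step `C=[C:9]([N:1]=[C:4]=O)[CH3:3]>>C=[C:9]=[N:1][C:4](=O)[CH3:3]`, the bond to make is C3-C4 and the bond to break is C3-C9. Steps of two public data sets, computed anew, with the same pattern of forming, breaking and order-changing bonds between the same elements make up its class.

The starting molecule `C=[C:9]([CH3:3])[N:1]=[C:4]=O` is an isocyanate. N1 carries a double bond to C4, and C4 carries another double bond to the oxygen. The single bond that remains on N1 runs to C9. C9 is an alkene carbon with a double bond to an unlabelled methylene end, and it also bears the methyl group, whose carbon is C3. Three groups therefore sit on C9: the methylene end, the methyl group and the isocyanate nitrogen. C4 bears N1 and the oxygen and has no carbon neighbour at all. Neither drawn molecule carries a formal charge, and neither holds a ring.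

The methyl carbon C3 is the atom that changes partners, and its three hydrogens stay on it. No bond to hydrogen changes anywhere in the step. In the same step, C9-N1 rises to a double bond and N1-C4 drops to a single bond. The oxygen on C4 stays double-bonded as drawn, and so does the methylene end on C9. At the saddle point, the reacting atoms C3, C4, N1 and C9 form a ring of four atoms.

The product `C=[C:9]=[N:1][C:4]([CH3:3])=O` is an isomer of the starting molecule, a ketenimine with an acetyl group on nitrogen. New in it is the methyl group on the carbonyl carbon C4, and C9 now bears two double bonds, one to the methylene end and one to N1.

Gas phase, electronic energies, barriers from the minimum at the reactant end of the path; the geometries come from B3LYP-D3(BJ)/def2-SVP. 96.4 kcal/mol at B3LYP/def2-SVP, 95.9 kcal/mol at B3LYP-D3(BJ)/def2-SVP: this step's barrier moves by -0.5 kcal/mol between the two. The 135 steps of its class computed alike show -0.6 kcal/mol in the median for that change, eight of ten between -1.4 kcal/mol and +0.3 kcal/mol: this step lies inside that span. What to allow for on a next step of this class computed alike: 0.9 kcal/mol around the barrier at B3LYP/def2-SVP with the class's median added, as in eight of ten or more of these steps. On this step itself 96.4 kcal/mol with the median added gives 95.8 kcal/mol, 0.1 kcal/mol from the 95.9 kcal/mol at B3LYP-D3(BJ)/def2-SVP: within that allowance; without the median added the miss is 0.5 kcal/mol; this step is one of the 135 steps counted.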